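Student: How do I work out what it costs to add a carbon-hydrogen bond of ethane to a carbonyl group in a single step?

Here is the problem. The reaction is `C[CH3:4].O=[N+]([O-])[C:3](O)=[O:9]>>C[CH2:4][C:3](O)([N+](=O)[O-])[OH:9]`. For the convention of the answer, energies are given in electronic energy at B3LYP-D3/TZVP in the gas phase, unless something else is named, and a barrier is counted from the separate reactants, each as the data set optimised it on its own. The RGD1 data set reports no path followed from this saddle point at a DFT level; it assigned the saddle point to this reaction with a trained classifier; the energies, at B3LYP-D3/TZVP, are the set's own, and the bond orders and charges are ours, at B3LYP-D3(BJ)/def2-SVP on the set's geometries. Wanted are two things: how high is the barrier, and which of C4-H4 and H4-O9 is further along at the transition state?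

Begin with the drawn structures. The reactants are ethane, `C[CH3:4]`, and `[O:9]=[C:3](O)[N+](=O)[O-]`, in which C3 carries a nitro group, a hydroxyl group and the doubly bonded O9. In the product, `C[CH2:4][C:3](O)([OH:9])[N+](=O)[O-]`, C3 has four single bonds. Comparing the two sides, C4-C3 forms, H4-O9 forms, C4-H4 breaks, and C3-O9 drops to a single bond. The four reacting atoms C4, H4, O9 and C3 form a ring of four atoms at the transition state.

Now the height. The forecaster reasoned that a four-membered arrangement would force the hydrogen to shift with poor orbital overlap. It reasoned that the carbon-hydrogen bond of an alkane is strong and unpolarised, so that charge separation should give no help. The forecaster thought that the nitro group on the carbonyl carbon would make that carbon very electrophilic, which should ease the cost against a plain carbonyl compound. The hydroxyl group was thought to work against this only in part. The forecaster judged that the methyl group on the ethane side would help slightly. It also thought that the product would offer no conjugative reward, so that the reaction should not be strongly driven.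

For this case the calculation gives a barrier in electronic energy at B3LYP-D3/TZVP in the gas phase (above the separate reactants, each as the data set optimised it on its own) that comes to 75.0 kcal/mol. On the barrier: the blind forecast of 55.0 kcal/mol for the barrier in electronic energy at B3LYP-D3/TZVP in the gas phase (above the separate reactants, each as the data set optimised it on its own) lies 20.0 kcal/mol under the calculated value. Between the two sides the calculation gives a -8.6 kcal/mol reaction energy in electronic energy at B3LYP-D3/TZVP in the gas phase (between the molecules of the two sides, each as the data set optimised it on its own). For the way back it gives an 83.5 kcal/mol reverse barrier in electronic energy at B3LYP-D3/TZVP in the gas phase (above the product as the data set optimised it on its own).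

Next, where does the hydrogen sit? The forecaster expected the breaking bond to be stretched beyond its normal length. It reasoned that the hydrogen should stand roughly between carbon and oxygen, and that it would lie somewhat closer to oxygen.

The saddle point of the calculation shows 1.96 Å for C4-C3 and 1.34 Å for H4-O9 and 1.36 Å for C4-H4 at the transition state. On the bond to oxygen: the forecast of 1.25 Å for H4-O9 is 0.09 Å shorter than the calculated value and counts as a hit. On the bond to carbon: the forecast of 1.45 Å for C4-H4 is 0.09 Å longer than the calculated value and counts as a hit.

Lengths of different kinds of bond are awkward to set against each other, and bond orders serve here; by bond order is meant the Wiberg bond order in the IAO basis, by charge the IAO charge, at B3LYP-D3(BJ)/def2-SVP on the data set's geometries. The calculation gives C4-H4 with a bond order of 0.32 at the transition state and H4-O9 with a bond order of 0.25. On how far each has come: C4-H4 has made 67% of its change in bond order, and H4-O9 has made 30% of its change in bond order. That answers the second question: at the transition state, C4-H4 is further along than H4-O9. For the new carbon-carbon bond, C4-C3 has made 48% of its change in bond order at the transition state. For the carbonyl bond the calculation gives C3-O9 with a bond order of 1.32. For the step as a whole, on average the three forming and breaking bonds stand at 49% of their change in bond order, and this is a central transition state.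

The answer: a barrier of 75.0 kcal/mol in electronic energy at B3LYP-D3/TZVP in the gas phase (above the separate reactants, each as the data set optimised it on its own); C4-H4 further along than H4-O9 at the transition state.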